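`CC[CH:1]=[N+:8]=[N-:3].C1CC1[C:2]#[CH:5]`

The ring in which the bonds change has five atoms, C1, N8, N3, C2 and C5, and it closes in the step `CC[CH:1]=[N+:8]=[N-:3].C1CC1[C:2]#[CH:5]>>CC[C@H:1]1[N:8]=[N:3][C:2](C2CC2)=[CH:5]1`. The step drawn here, read from left to right, is a 1,3-dipolar cycloaddition of a diazo compound to an alkyne. C1 carries the ethyl group and one hydrogen, and N8 joins it to the terminal nitrogen N3. In the alkyne, C2 carries the cyclopropyl ring and C5 carries one hydrogen. Two bonds form, C1-C5 and N3-C2. C1-N8 drops to a single bond. C5-C2 is drawn triple on the left and double on the right. How high does the path climb on the way to this ring? And when the barrier is quoted, which kind of energy is meant, and from which starting point is it counted?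

The level is ωB97M-V/def2-TZVP//B3LYP-D3(BJ)/def2-SVP in the gas phase, the energies are given in electronic energy and a barrier is counted from the separated molecules, unless something else is named. In the calculation the saddle point has a barrier of 14.5 kcal/mol above the separated molecules, in electronic energy at ωB97M-V/def2-TZVP//B3LYP-D3(BJ)/def2-SVP in the gas phase. Zero-point energy is the vibrational energy that a molecule keeps even in its lowest vibrational state. With that term included, the saddle point has a barrier of 15.5 kcal/mol above the separated molecules, in electronic energy with zero-point energy at ωB97M-V/def2-TZVP//B3LYP-D3(BJ)/def2-SVP in the gas phase. Enthalpy is the next kind of energy, with a barrier of 15.1 kcal/mol above the separated molecules, in enthalpy at ωB97M-V/def2-TZVP//B3LYP-D3(BJ)/def2-SVP in the gas phase. Free energy comes next and brings a barrier of 27.1 kcal/mol above the separated molecules, in free energy (harmonic, 1 atm) at ωB97M-V/def2-TZVP//B3LYP-D3(BJ)/def2-SVP in the gas phase. A different treatment of the low modes yields a barrier of 28.0 kcal/mol above the separated molecules, in free energy (low modes after Grimme, 1 atm) at ωB97M-V/def2-TZVP//B3LYP-D3(BJ)/def2-SVP in the gas phase. The standard state is the last term to vary. For the harmonic treatment, the change yields a barrier of 25.2 kcal/mol above the separated molecules, in free energy (harmonic, 1 M) at ωB97M-V/def2-TZVP//B3LYP-D3(BJ)/def2-SVP in the gas phase. For the treatment of the low modes, it yields a barrier of 26.1 kcal/mol above the separated molecules, in free energy (low modes after Grimme, 1 M) at ωB97M-V/def2-TZVP//B3LYP-D3(BJ)/def2-SVP in the gas phase.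

All of these barriers start from the separated molecules. The two partners also form a complex, and this minimum at the reactant end of the path is a starting point of its own. Seen from this minimum, the saddle point has a barrier of 17.2 kcal/mol above the complex of the two partners, in electronic energy at ωB97M-V/def2-TZVP//B3LYP-D3(BJ)/def2-SVP in the gas phase. The free-energy count from the same minimum brings a barrier of 23.0 kcal/mol above the complex of the two partners, in free energy (harmonic, 1 atm) at ωB97M-V/def2-TZVP//B3LYP-D3(BJ)/def2-SVP in the gas phase. Counted from the complex of the two partners the barrier in electronic energy at B3LYP-D3(BJ)/def2-SVP in the gas phase is 4.0 kcal/mol higher than counted from the separated molecules. Keep basis-set superposition in mind: with a double-zeta basis, partners that sit close use each other's basis functions, so the complex and the saddle point both come out a few kcal/mol too low relative to the separated molecules.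

Where does the step lead? The path ends at the ring `CC[C@@H]1C=C(C2CC2)N=N1`. Its formation has a reaction energy that comes to -52.1 kcal/mol between the minima at the two ends of the path, in electronic energy at B3LYP-D3(BJ)/def2-SVP in the gas phase. The final figure is a reaction energy that comes to -56.0 kcal/mol between the minima at the two ends of the path, in electronic energy at ωB97M-V/def2-TZVP//B3LYP-D3(BJ)/def2-SVP in the gas phase.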